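How high does the barrier lie? I turn to the drawing.

`[CoH:1]<-1(<-[CH:6](CNc2nc(N)c(C(=O)c3cccnc3)s2)=[CH2:4]1)(<-[C-:5]#[O+])(<-[P:2](C)(C)C)<-[C-]#[O+]>>[Co:1]([CH2:4][CH2:6]CNc1nc(N)c(s1)C(c1cccnc1)=O)(<-[P:2](C)(C)C)(<-[C-]#[O+])<-[C-:5]#[O+]`

What sits on the metal? At the start Co1 holds trimethylphosphine and two carbon monoxide ligands. Co1 also holds H1 and, side-on, the alkene C6-C4. An arm on C6 ends in an aminothiazole ring with a pyridyl ketone. What happens here is an insertion of an alkene into a cobalt-hydrogen bond that gives the linear alkyl. C6-H1 forms, and Co1-H1 and Co1-C6 pass into an agostic contact. Both energies and geometries were taken from OrbMol v2, a neural network potential; OrbMol v2 approximates ωB97M-V/def2-TZVPD, and a small network trained at that level on similar steps corrected energies and geometries alike. The drawing omits it, but at the end H1 and C6 are still held by Co1, an agostic contact. On Co1, P2 starts beside H1, and at the end it still stands beside H1. I set the forecast against this next.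

The forecaster was given the structures, the type of step, the method and a remark on the start, and no number. The forecaster read the start as a saturated hydride and the end as an unsaturated alkyl with an open site, and it reasoned that the step gave up a metal-hydrogen bond and the back-donation into the alkene for only a carbon-hydrogen bond and a metal-carbon bond. It judged that the two carbonyls kept the metal fairly electron-poor and the hydride mobile, which favoured a low intrinsic barrier, while the donating phosphine held the alkene a little more firmly. It reasoned that the alkene had to turn into the plane of the metal-hydrogen bond first, at some cost in back-donation, and that the hydrogen then had to reach the more hindered carbon, with the arm near the phosphine adding some strain. It therefore expected a barrier above that of a pre-aligned insertion. It expected the end to lie somewhat above the start, as a weak agostic contact from the chain only partly soothed the open site, and it judged that the remote heteroaryl portion changed little. For the saddle it expected a tight, three-centred shape, with the hydride still strongly held, the metal-hydrogen bond stretched only slightly and the forming carbon-hydrogen bond still long.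

Barriers are counted from the starting minimum, as gas-phase electronic energy. The calculation returns a saddle point 8.6 kcal/mol above the start. The barrier is that of one initial conformer. For the barrier the forecast was 13.0 kcal/mol, 4.4 kcal/mol too high. The end lies 3.8 kcal/mol below the start. The forecast of 4.0 kcal/mol for the end minus the start lay 7.8 kcal/mol too high. I also read 12.4 kcal/mol for the reverse step.

Now I take the lengths. C6-H1 is 1.73 Å at the top and 1.16 Å at the finish. The forecast of 1.70 Å for C6-H1 at the transition state lay 0.03 Å too short. At the outset Co1-H1 is 1.47 Å, at the top 1.48 Å, at the finish 1.76 Å. The guess for Co1-H1 in the transition structure, 1.52 Å, proved 0.04 Å too long. At the top Co1-C6 measures 2.08 Å; it is 2.04 Å at the outset and 2.22 Å at the finish. At the outset C6-C4 is 1.41 Å, at the top 1.41 Å, at the finish 1.50 Å. Co1-C4 goes from 2.03 Å at the top to 1.95 Å at the finish. At the outset Co1-C5 is 1.80 Å, at the top 1.78 Å, at the finish 1.76 Å. At the top the angle Co1-H1-C6 comes to 80°. The alkene starts turned across the bond from Co1 to H1 and has not fully lined up at the saddle point.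

A few cautions stay with me. All three points were computed with paired spins, as a singlet. One arrangement of the ligands was computed. No other reactive group of the molecule was tried. The electronic energies include no zero-point energy, and a hydrogen moves in this step.

Which carbon ends on cobalt was set by the drawing and not found by the calculation.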